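I start from the drawing: `N#Cc1ccc(-[n:5]2[n:1][c:2](-c3ccccc3)[o:7][c:4]2=O)cc1>>N#Cc1ccc([N-:5][N+:1]#[C:2]c2ccccc2)cc1.O=[C:4]=[O:7]`. N5 carries an aryl ring with a cyano group opposite N5. C2 carries a plain phenyl group. C4 carries the carbonyl oxygen. O7 sits between C2 and C4. N1 sits between N5 and C2. The ring of the reactant has five atoms.

The step drawn here, read from left to right, is a loss of carbon dioxide from a 1,3,4-oxadiazol-2(3H)-one to a nitrile imine.

I commit to the bond count. Two bonds break: C2-O7 and N5-C4. As drawn, C4-O7 rises to a double bond, and C2-N1 rises to a triple bond. The drawn product has a negative charge on N5 and a positive charge on N1.

The forecaster reasoned that N5-C4 would be an amide-type bond reinforced by the lone pair on N5. It reasoned that N5 would take up its negative charge only once that bond was largely gone. It expected C2-O7 to lengthen first, with help from the phenyl group on C2. It expected N5-C4 to follow as the carbon dioxide unit straightened. It pictured one continuous motion through a single saddle. It judged that the transition state would be central, since both bonds should be stretched when the energy peaks. It reasoned that losing the ring conjugation and the amide-type bond would be costly, while the stability of carbon dioxide should keep the barrier within reach.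

I turn to the path. Energies are given in electronic energy at B3LYP-D3(BJ)/def2-SVP in the gas phase, unless something else is named, and a barrier is counted from the minimum at the reactant end of the path. By bond order is meant the Wiberg bond order in the IAO basis.

I fix on C2-O7 and N5-C4. 3% into the stretch of the path in which the bonds change, the electronic energy at B3LYP-D3(BJ)/def2-SVP in the gas phase stands at 12.6 kcal/mol above the minimum at the reactant end of the path; C2-O7 is 1.50 Å long (bond order 0.95), N5-C4 is 1.42 Å long (1.06).

Do these two bonds change together or one after the other? The blind forecast that C2-O7 would change before N5-C4 along the path holds: along the path C2-O7 changes before N5-C4. For the two breaking bonds, C2-O7 is half changed at 31% of the stretch of the path in which the bonds change, and N5-C4 is half changed at 51% of that stretch. The blind forecast that the path would run in one stage holds: along the path the bonds change in one stage.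

Where does the transition state lie? The transition state lies at 56% of the stretch of the path in which the bonds change. The blind forecast that the transition state would be central does not hold: judged by how far the bond changes have come, the transition state is late.

At the top I look at C2-O7 and N5-C4 again. 56% into the stretch of the path in which the bonds change, the electronic energy at B3LYP-D3(BJ)/def2-SVP in the gas phase stands at 52.5 kcal/mol above the minimum at the reactant end of the path; C2-O7 is 2.27 Å long (bond order 0.16), N5-C4 is 1.79 Å long (0.50).

Which of the two stands further on at the top? At the transition state, C2-O7 is further along than N5-C4.

How high is the top? The calculation gives a barrier in electronic energy above the minimum at the reactant end of the path at B3LYP-D3(BJ)/def2-SVP in the gas phase that comes to 52.5 kcal/mol. Beside it I set a barrier in electronic energy above the minimum at the reactant end of the path at ωB97M-V/def2-TZVP//B3LYP-D3(BJ)/def2-SVP in the gas phase that comes to 59.1 kcal/mol. For the height, the blind forecast of 38.0 kcal/mol for the barrier in electronic energy above the minimum at the reactant end of the path at B3LYP-D3(BJ)/def2-SVP in the gas phase lies 14.5 kcal/mol under the calculated value.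

At 56% of the stretch of the path in which the bonds change the path is not yet at its end: the energy there lies 17.6 kcal/mol above the minimum at the product end of the path. For the whole step I note a reaction energy of 34.9 kcal/mol in electronic energy between the minima at the two ends of the path at B3LYP-D3(BJ)/def2-SVP in the gas phase.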